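`C=CC[N+:8](=[CH2:4])[O-:1].CO[C:5]#[CH:2]`

Both drawings show the same job: a nitrone with a bare methylene end, carbon C4, meeting methoxyacetylene, `[CH:2]#[C:5]OC`. In the allyl case the nitrone is `C=CC[N+:8](=[CH2:4])[O-:1]`, in the ethyl case `[CH2:4]=[N+:8]([O-:1])CC`. The acetylene has a hydrogen on C2 and the methoxy group on C5, and the nitrone carries its oxygen O1 and its carbon C4 on either side of nitrogen N8. The allyl reaction, with its atoms labelled, is `C=CC[N+:8](=[CH2:4])[O-:1].CO[C:5]#[CH:2]>>C=CC[N:8]1[CH2:4][CH:2]=[C:5](OC)[O:1]1`. Two new bonds form, C4-C2 and O1-C5, and N8, C4, C2, C5 and O1 end up as a five-membered ring. C4-N8 drops to a single bond, and C2-C5 from a triple to a double bond.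

The one thing changed between the two reactions is the group on N8: allyl in one, ethyl in the other. N8 itself gains no bond as drawn. It sits next to C4 and O1, the two nitrone atoms that each gain one. In both groups the carbon joined to N8 is a plain methylene, and the double bond of the allyl group stands one carbon away from N8.

From the structures the forecaster reasoned that allyl would be a marginally weaker donor than ethyl. The forecaster pictured the nitrone as the electron-poor partner toward the alkyne, and it reasoned that a slightly less donating group on nitrogen should bring the barrier down by a small amount. It judged the two chains nearly identical in size at nitrogen. It thought that a weak contact between the allyl double bond and the approaching alkyne might also favour the allyl case a little. The forecaster concluded that the two barriers would be nearly identical, with the allyl member slightly lower.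

What follows is electronic energy at ωB97M-V/def2-TZVP on geometries from B3LYP-D3(BJ)/def2-SVP in the gas phase wherever nothing else is named, with each barrier counted from the separated molecules. The blind forecast that the two barriers would come out about the same does not hold: the barrier in electronic energy above the separated molecules at ωB97M-V/def2-TZVP//B3LYP-D3(BJ)/def2-SVP in the gas phase for the ethyl member, 11.4 kcal/mol, is higher than that for the allyl member, 10.1 kcal/mol. As for the size of the gap, the blind forecast of 0.3 kcal/mol for the gap between the two barriers in electronic energy above the separated molecules at ωB97M-V/def2-TZVP//B3LYP-D3(BJ)/def2-SVP in the gas phase came out 1.0 kcal/mol too small. In the calculation, the barrier in electronic energy above the separated molecules at ωB97M-V/def2-TZVP//B3LYP-D3(BJ)/def2-SVP in the gas phase of the allyl member lies 1.3 kcal/mol below that of the ethyl member.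

What does the transition state look like in each member? The bonds to look at are the two new ones, C4-C2 and O1-C5. C4 and O1 are the neighbours of N8, and C2 and C5 are their partners on the acetylene. Bond orders are Wiberg bond orders in the IAO basis and charges are IAO charges, at B3LYP-D3(BJ)/def2-SVP. Side by side, the two members are about the same in the share of its change in bond order that C4-C2 has made, the share of its change in bond order that O1-C5 has made, the charge on C4, the charge on O1, the charge on C2 and the charge on C5, all at the transition state. As for the place on the path, the transition state is early in both members.

Where does the step end? Both products hold the same new ring and differ in the group on N8 alone. At the end of the step, the reaction energy in electronic energy between the separate, relaxed molecules of the two sides at ωB97M-V/def2-TZVP//B3LYP-D3(BJ)/def2-SVP in the gas phase for the ethyl member, -61.3 kcal/mol, and that for the allyl member, -61.5 kcal/mol, are about the same.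

Taken at the level of the geometries themselves, the barrier in electronic energy above the separated molecules at B3LYP-D3(BJ)/def2-SVP in the gas phase for the ethyl member, 5.9 kcal/mol, and that for the allyl member, 5.0 kcal/mol, are about the same.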